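Student: I have this step, `CC[C:4](=O)[O:2]/[C:5](C)=[N:8]/C(F)(F)F>>CC[C:4](=O)[N:8](C(F)(F)F)[C:5](C)=[O:2]`: which bonds change, and how high is the barrier?

Tutor: Let us begin with what sits on the reacting atoms as drawn. C4 carries an ethyl group and a carbonyl oxygen, and it is joined to O2. O2 links C4 to C5. C5 carries a methyl group and is double-bonded to N8, and N8 bears the trifluoromethyl group. Reading across the arrow, N8-C4 forms and O2-C4 breaks, while O2 stays on C5. C5-O2 rises to a double bond and C5-N8 drops to a single bond.

The step drawn here, read from left to right, is a Mumm rearrangement.

Before any calculation, a forecaster looked at these structures. The forecaster pictured N8 attacking C4 and O2 then leaving C4. The forecaster reasoned that N8 should be a poor nucleophile because the trifluoromethyl group drains its lone pair. The forecaster expected C4 to be only a moderately activated carbonyl carbon. The forecaster concluded that the barrier should be higher than for a typical uncatalysed acyl shift with a good nitrogen nucleophile. The forecaster expected N8-C4 to build up before O2 left C4 because addition to a carbonyl normally comes before the leaving group departs. The forecaster reasoned that no stable tetrahedral intermediate would survive, and that a flat region behind the single transition state would make the path run in two stages. The forecaster expected the transition state to lie at the midpoint of the path.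

Now to the calculation. The level is B3LYP-D3(BJ)/def2-SVP in the gas phase, the energies are given in electronic energy and a barrier is counted from the minimum at the reactant end of the path, unless something else is named. Charges are IAO charges and bond orders are Wiberg bond orders in the IAO basis.

Start on the climb with N8-C4 and O2-C4. The point at 26% of the stretch of the path in which the bonds change has an electronic energy at B3LYP-D3(BJ)/def2-SVP in the gas phase of 11.2 kcal/mol above the minimum at the reactant end of the path, with 2.14 Å for N8-C4 (bond order 0.14), 1.59 Å for O2-C4 (0.67).

Where does the transition state lie? 43% of the stretch of the path in which the bonds change lies before the transition state. The blind forecast that the transition state would be central holds: early or late is judged here by the bond orders: on average the two forming and breaking bonds have come 48% of their way at the transition state (early under 40%, late over 60%), which makes it central; the place on the way, in per cent of the stretch, is a second measure.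

How high is the climb? The computed answer is an 18.8 kcal/mol barrier at ωB97M-V/def2-TZVP//B3LYP-D3(BJ)/def2-SVP in the gas phase, in electronic energy, above the minimum at the reactant end of the path. Beside it stands a 16.2 kcal/mol barrier at B3LYP-D3(BJ)/def2-SVP in the gas phase, in electronic energy, above the minimum at the reactant end of the path. The blind forecast of 30.0 kcal/mol for the barrier in electronic energy above the minimum at the reactant end of the path at B3LYP-D3(BJ)/def2-SVP in the gas phase was 13.8 kcal/mol too high.

Do N8-C4 and O2-C4 change together or one after the other? The blind forecast that N8-C4 would change before O2-C4 along the path stays open: the calculation does not settle it.

As for the shape of the path, the forecast that the path would run in two stages does not hold: the path has a single stage.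

Now take N8-C4 and O2-C4 once more on the other side of the transition state. The point at 99% of the stretch of the path in which the bonds change has an electronic energy at B3LYP-D3(BJ)/def2-SVP in the gas phase of 3.2 kcal/mol below the minimum at the reactant end of the path, with 1.50 Å for N8-C4 (bond order 0.85), 2.56 Å for O2-C4 (0.02).

The point at 99% of that stretch is not the path's end: its energy stands 2.8 kcal/mol above the minimum at the product end of the path. The calculation gives a -6.0 kcal/mol reaction energy at B3LYP-D3(BJ)/def2-SVP in the gas phase, in electronic energy, between the minima at the two ends of the path.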